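`O=[c:3]1[o:1][n:7][c:2](-[c:4]2ccc(C(F)(F)F)o2)[o:5]1>>O=[C:3]=[O:1].FC(F)(F)c1cc[c:4]([N:7]=[C:2]=[O:5])o1`

`CC(C)(C)Oc1cc[c:4](-[c:2]2[n:7][o:1][c:3](=O)[o:5]2)o1>>CC(C)(C)Oc1cc[c:4]([N:7]=[C:2]=[O:5])o1.O=[C:3]=[O:1]`

One class holds both reactions shown: taken from left to right as drawn, either one is a loss of carbon dioxide from a dioxazolone to an isocyanate (the Lossen type).

Same in both, the trifluoromethyl member and the tert-butoxy member: the left-hand side is one molecule, a five-membered dioxazolone ring joined by a single bond to a five-membered furan ring. Going round the dioxazolone ring, the atoms are C3, which carries the unlabelled carbonyl oxygen, then O1, N7, C2 and O5. C2 is the ring atom attached to C4, and C4 is a furan carbon. The right-hand side is two molecules. One is carbon dioxide, built from C3, O1 and the carbonyl oxygen. The other is the furyl isocyanate, with the chain N7, C2, O5 standing on C4.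

Note the bond changes once for both members. C4-N7 is the new bond. C4-C2, N7-O1 and C3-O5 are gone. O1-C3 rises to a double bond, and C2-O5 rises to a double bond.

The one changed group is trifluoromethyl in one member and tert-butoxy in the other, the latter attached through its oxygen. On the left-hand side it stands on the furan carbon that shares the ring oxygen with C4. Its carbon is two bonds from C4, so it sits on none of the labelled atoms and next to none of them. On the right-hand side it has the same place on the furan of the isocyanate, where N7 now stands on C4.

The structures of reactants and products were optimised once, in the gas phase, and both media use them; a difference of 1.0 kcal/mol or less is too close to call; above that, the lower reaction energy is the more negative or less positive one; one definition serves both members: right-hand side less left-hand side, taken between the separate, relaxed molecules of the two sides; what is compared throughout is the electronic reaction energy at B3LYP-D3(BJ)/def2-SVP. In the gas phase, -45.2 kcal/mol is computed as the reaction energy of the trifluoromethyl member, -40.4 kcal/mol as that of the tert-butoxy member, so that the trifluoromethyl member lies 4.8 kcal/mol lower. In a conductor-like polarizable continuum model of toluene the trifluoromethyl member shows a reaction energy of -44.2 kcal/mol, the tert-butoxy member one of -39.5 kcal/mol: a difference of 4.7 kcal/mol, and the trifluoromethyl member lies lower. The difference, the tert-butoxy member's reaction energy less the trifluoromethyl member's, is what a formal exchange would cost or give: the tert-butoxy member's reaction forwards together with the trifluoromethyl member's backwards. The trifluoromethyl member's reaction energy shifts by +1.0 kcal/mol between the gas phase and the conductor-like model of toluene; the tert-butoxy member's shifts by +0.9 kcal/mol; the difference reads +4.8 kcal/mol in the gas phase and +4.7 kcal/mol in the conductor-like model of toluene and so changes by 0.1 kcal/mol. For 269 pairs from 190 reactions of the class, a pair's difference changes by a median of 0.1 kcal/mol, against 0.6 kcal/mol for a reaction energy alone, both as sizes; in eight pairs out of ten the change is 0.3 kcal/mol or less; a lower member is named in the gas phase in 104 pairs; in the conductor-like model of toluene that member stays lower in 100, gives way in none, and the call is too close in 4; that count includes this pair. Looking ahead to the next pair of this class, the difference in the gas phase is kept as the estimate in the conductor-like model of toluene, with 0.3 kcal/mol either way covering eight cases out of ten; in 100 of the 104 ranked pairs the lower member stays the same; the 0.1 kcal/mol of a difference compares with 0.6 kcal/mol for a reaction energy on its own: at least double; the 0.3 kcal/mol reflects how the differences scatter, not how accurate the continuum model is. For this pair the rule is off by 0.1 kcal/mol, a miss within the 0.3 kcal/mol that covers eight pairs in ten; in the gas phase as in the conductor-like model of toluene, the lower reaction energy belongs to the trifluoromethyl member.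

How often such an estimate holds was counted on some computed cases of the class; for further cases it may hold less often.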